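Question: for the step `CN(C)C(=O)C[CH2:9][C:7](=O)[CH:6]=[N+:3]=[N-:4]>>CN(C)C(=O)C[CH2:9][CH:6]=[C:7]=O.[N:3]#[N:4]`, which bonds change between the labelled atoms, and how high is its barrier? As drawn, from left to right, this step is a Wolff rearrangement. One bond has to be made, C9-C6, and two have to be broken, C9-C7 and C6-N3. Two further bonds change their order: C7-C6 rises to a double bond, and N3-N4, a double bond as drawn in the reactant, is a triple bond in the dinitrogen molecule `N#N`.

The reactant `CN(C)C(=O)C[CH2:9][C:7](=O)[CH:6]=[N+:3]=[N-:4]` is an open chain with no ring and is neutral overall. At one end stands the dimethylamide group, whose carbonyl carbon is joined through an unlabelled methylene to C9. C9 is itself a methylene carbon bearing two hydrogens, and it is bonded to C7, the carbon of a ketone. C7 carries the ketone oxygen and is bonded to C6. C6 bears one hydrogen and the diazo group. In that group N3 is the inner nitrogen, with a formal positive charge, and N4 is the terminal nitrogen, with a formal negative charge. The dimethylamide group and the unlabelled methylene are drawn alike on both sides of the reaction.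

The organic product is the ketene `CN(C)C(=O)C[CH2:9][CH:6]=[C:7]=O`. New in it are the C9-C6 bond and the double bond between C6 and C7: C6 now bears C9, its hydrogen and C7, while C7 bears C6 and the oxygen. Barriers from the reactant at its lowest located minimum, in electronic energy, in the gas phase, on geometries optimised at B3LYP-D3(BJ)/def2-SVP. This step's barrier is 43.0 kcal/mol at B3LYP/def2-SVP and 43.0 kcal/mol at B3LYP-D3(BJ)/def2-SVP: it moves by 0.0 kcal/mol. Over 97 steps of the class, computed alike, that change has a median of 0.0 kcal/mol; its middle eight tenths run from -0.7 kcal/mol to +0.8 kcal/mol: this step lies inside that span. A small median move, 0.0 kcal/mol: on a next step of this class computed alike allow for 0.8 kcal/mol around the barrier at B3LYP/def2-SVP with the median added: so near the sum came to the barrier at B3LYP-D3(BJ)/def2-SVP in eight of ten or more of these steps. Tried on this step: 43.0 kcal/mol expected, 43.0 kcal/mol found at B3LYP-D3(BJ)/def2-SVP: off by 0.0 kcal/mol, inside the allowance. B3LYP-D3(BJ)/def2-SVP puts this step's barrier too high: on the same geometries ωB97M-V/def2-TZVP gives 32.9 kcal/mol.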